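In `C[N-:9][N+:2]#[C:1]C(F)(F)F` the methyl group sits on N9, which is drawn with a formal negative charge, and the trifluoromethyl group sits on C1, at the other end of the chain of N9, N2 and C1. Between them stands N2, which carries the formal positive charge and is drawn with a triple bond to C1. The other partner, `N#C[C:8]#[C:4]C#N`, has a triple bond between C8 and C4, and each of these two carbons carries a cyano group. C8 and C4 bear the same group, so either of them can take the place of the other and the product is the same. Written whole, the step is `C[N-:9][N+:2]#[C:1]C(F)(F)F.N#C[C:8]#[C:4]C#N>>C[n:9]1[n:2][c:1](C(F)(F)F)[c:8](C#N)[c:4]1C#N`. Two bonds form in it: C1-C8 joins the carbon that bears the trifluoromethyl group to one alkyne carbon, and N9-C4 joins the methylated nitrogen to the other. The reacting atoms N9, N2, C1, C8 and C4 form a ring of five atoms at the saddle point. The product, `C[n:9]1[n:2][c:1](C(F)(F)F)[c:8](C#N)[c:4]1C#N`, is a pyrazole: its five-membered ring holds two adjacent nitrogens and three carbons. In that ring the methyl group stays on N9, the trifluoromethyl group stays on C1, and a cyano group stays on each of C8 and C4, so the cyano group on C8 stands next to the trifluoromethyl group and the one on C4 next to the methyl group. N2 bears no group in the product. The formal charges of the reactant chain are absent from the drawn product. No bond of the methyl, trifluoromethyl or cyano groups stands among those that change.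

How high is the barrier of this step? No structure was relaxed in a solvent: each number there rests on single points at the gas-phase geometries and is set against the gas phase; energies are electronic, at B3LYP-D3(BJ)/def2-SVP, the barrier counted from the complex of the two partners; 0.5 kcal/mol or less counts as about the same. The calculation finds a barrier of 6.1 kcal/mol in the gas phase for this step. The conductor-like model lowers the barrier by 1.2 kcal/mol in acetonitrile and lowers it by 0.6 kcal/mol in toluene. SMD lowers the barrier by 1.0 kcal/mol in acetonitrile and lowers it by 0.1 kcal/mol in toluene: the second counts as about the same as in the gas phase. For each solvent the two continuum models, the conductor-like one and SMD, give barriers within 0.5 kcal/mol of each other. The charges are IAO charges. The labelled atoms are N9, N2 and C1 of the chain and the alkyne carbons C8 and C4; at them C1-C8 and N9-C4 form, while N2-N9, C1-N2 and C8-C4 remain as ring bonds and change their bond order. The labelled atoms bear 0.14 e less charge, whatever its sign, at the transition state than at the reactant end of the path. Of every 100 steps computed alike whose labelled atoms bear over 0.10 e less charge, signs aside, at the transition state, acetonitrile in the conductor-like model lowers the barrier in 31, leaves it about the same in 36 and raises it in 33: this step is one of the 31 with the lower barrier; in SMD acetonitrile lowers this step's barrier.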